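In `CS(=O)(=O)[N:7]=[N+:8]=[N-:2].N#C/[CH:1]=[CH:4]\C#N>>CS(=O)(=O)[N:7]1[N:8]=[N:2][C@H:4](C#N)[C@@H:1]1C#N`, two bonds have to be made, N7-C1 and N2-C4. N7 is the azide nitrogen that carries the methylsulfonyl group, N8 is the central nitrogen, and N2 is the terminal one. C1 and C4 are the two alkene carbons, and each of them bears one cyano group. No bond is drawn as breaking outright. C1-C4 drops to a single bond, and N7-N8 drops to a single bond. The product contains a ring of five atoms, N7, N8, N2, C4 and C1, with the methylsulfonyl group on N7 and the cyano groups on C1 and C4. The step drawn here, read from left to right, is a 1,3-dipolar cycloaddition of an azide to an alkene.

How high does the saddle point between these structures lie above the separated reactants? How far does that figure move when the same structures are evaluated by another method? How far does it move when the surrounding medium changes? And where does the path end, relative to its start? One saddle point can be quoted as several different numbers, each correct under its own conditions, and each number has to carry those conditions. From here on, energies are given in electronic energy at ωB97M-V/def2-TZVP//B3LYP-D3(BJ)/def2-SVP in the gas phase and a barrier is counted from the separated molecules, unless something else is named. For this saddle point, the calculation finds a barrier that comes to 22.0 kcal/mol above the separated molecules, in electronic energy at ωB97M-V/def2-TZVP//B3LYP-D3(BJ)/def2-SVP in the gas phase.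

The structures now stay fixed while the method of evaluation changes. On the geometries optimised at B3LYP-D3(BJ)/def2-SVP, the saddle point's and those of the minima on both sides, the barrier in electronic energy above the separated molecules in the gas phase comes to 15.4 kcal/mol at B3LYP-D3(BJ)/def2-SVP, 20.9 kcal/mol at B3LYP-D3(BJ)/def2-TZVP, 19.2 kcal/mol at PBE0-D3(BJ)/def2-TZVP and 22.0 kcal/mol at ωB97M-V/def2-TZVP. Two of these values can be read against the value at the level of the geometry itself. Set against B3LYP-D3(BJ)/def2-SVP, B3LYP-D3(BJ)/def2-TZVP//B3LYP-D3(BJ)/def2-SVP raises the barrier, counted from the separated molecules, by 5.5 kcal/mol; both barriers are in electronic energy in the gas phase. Set against B3LYP-D3(BJ)/def2-SVP, PBE0-D3(BJ)/def2-TZVP//B3LYP-D3(BJ)/def2-SVP raises the barrier, counted from the separated molecules, by 3.8 kcal/mol; both barriers are in electronic energy in the gas phase.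

Last comes the medium, with two continuum models for each of two solvents. The first solvent appears in both models. At B3LYP-D3(BJ)/def2-SVP, in electronic energy, a conductor-like polarizable continuum model of acetonitrile in place of the gas phase raises the barrier, counted from the separated molecules, by 2.4 kcal/mol. At B3LYP-D3(BJ)/def2-SVP, in electronic energy, the SMD (solvation model based on density) continuum model of acetonitrile in place of the gas phase raises the barrier, counted from the separated molecules, by 1.4 kcal/mol. The other solvent comes next, again in both models. At B3LYP-D3(BJ)/def2-SVP, in electronic energy, a conductor-like polarizable continuum model of toluene in place of the gas phase raises the barrier, counted from the separated molecules, by 1.2 kcal/mol. At B3LYP-D3(BJ)/def2-SVP, in electronic energy, the SMD (solvation model based on density) continuum model of toluene in place of the gas phase moves the barrier, counted from the separated molecules, by 0.7 kcal/mol: the two values count as about the same.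

What remains is the energy of the ring product relative to the start of the path. The step has a -3.7 kcal/mol reaction energy between the minima at the two ends of the path, in electronic energy at B3LYP-D3(BJ)/def2-SVP in the gas phase. The step has a -11.1 kcal/mol reaction energy between the minima at the two ends of the path, in electronic energy at ωB97M-V/def2-TZVP//B3LYP-D3(BJ)/def2-SVP in the gas phase.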